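How far have the four bonds that change at the moving hydrogens come at the saddle point of the step `COC(=O)C[NH2+:1][BH3-:6].CC(C)[CH:2]=[O:5]>>COC(=O)C[NH:1][BH2:6].CC(C)[CH2:2][OH:5]`, and how high does that point lie?

The step drawn here, read from left to right, is a transfer of two hydrogens from an amine borane to a carbonyl group. Partner A is `[BH3-:6][NH2+:1]CC(=O)OC`, which bears N1, H6, B6 and H1, and partner B is `CC(C)[CH:2]=[O:5]`, which bears C2 and O5.

In partner A, N1 is bonded to B6, H1 and a second hydrogen, and to a methylene group that leads on to the methyl ester group. B6 carries H6 and two further hydrogens. As drawn, N1 bears a formal positive charge and B6 a formal negative one. In partner B, C2 carries an isopropyl group and a hydrogen and is double-bonded to O5. Two bonds form, H6-C2 and H1-O5, and two break, H1-N1 and B6-H6. The C2-O5 double bond drops to a single bond. In the drawn product, N1 keeps one hydrogen and B6 keeps two.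

Do these changes run through a single saddle point, or does an intermediate divide them? In the calculation, the path runs in one stage. The optimised saddle point has lengths of 1.34 Å for H1-O5 and 1.39 Å for H6-C2 and 1.16 Å for H1-N1 and 1.38 Å for B6-H6 at the transition state. The two breaking bonds start from H1-N1 measuring 1.03 Å at the reactant end of the path and B6-H6 measuring 1.23 Å. The two new bonds end with H1-O5 measuring 0.97 Å at the product end of the path and H6-C2 measuring 1.11 Å.

What do these lengths mean in terms of bonding? Here charges are IAO charges and bond orders are Wiberg bond orders in the IAO basis, at B3LYP-D3(BJ)/def2-SVP. For the two new bonds, the bond order of H6-C2 at the transition state, 0.43, is larger than that of H1-O5, 0.31. B6-H6 has covered 47% of the way to its product bond order at the transition state, while H1-N1 has covered 31% of the way to its product bond order. On the breaking side, at the transition state, B6-H6 is further along than H1-N1. At the transition state, B6-H6 and H6-C2 are about equally far along. Where does the saddle point lie between the two ends? The four forming and breaking bonds have made 39% of their change in bond order on average at the transition state, and the saddle point is early.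

Which partner gives up electrons on the way there? Partner A has given up 0.25 e of charge at the transition state, and partner B has taken up 0.25 e of charge at the transition state.

Now the energies, where the level is ωB97M-V/def2-TZVP//B3LYP-D3(BJ)/def2-SVP in the gas phase and the energies are given in enthalpy, unless something else is named; a barrier is counted from the separated molecules. What does it cost to bend each partner into shape? The electronic distortion energy of partner B at B3LYP-D3(BJ)/def2-SVP in the gas phase, 14.7 kcal/mol, is smaller than that of partner A, 22.2 kcal/mol. Next comes an electronic interaction energy of -38.2 kcal/mol between the two distorted partners at the transition state at B3LYP-D3(BJ)/def2-SVP in the gas phase.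

How high is the saddle point itself? The step has a 3.5 kcal/mol barrier in enthalpy above the separated molecules at ωB97M-V/def2-TZVP//B3LYP-D3(BJ)/def2-SVP in the gas phase. And where does the step end? It ends with a reaction energy of -19.2 kcal/mol in enthalpy between the separate, relaxed molecules of the two sides at ωB97M-V/def2-TZVP//B3LYP-D3(BJ)/def2-SVP in the gas phase.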